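The forecaster looked at `c1c(C#Cc2nc3ccc[c:7](c3cc2)[Cl:6])cncc1.c1cccc[c:9]1[O-:8]>>[Cl-:6].c1c[c:9](ccc1)[O:8][c:7]1cccc2c1ccc(C#Cc1cnccc1)n2` and reasoned that the ring carrying Cl6 would be only moderately activated, since it saw no nitro-type group there. The step is an attack of an anion at a halogen-bearing aromatic carbon. In the drawing, Cl6 sits on C7, a carbon of the ring that holds no nitrogen, and the fused ring next to it holds the nitrogen and the alkyne with its pyridine ring. O8 carries the negative charge of the phenoxide and is bonded to C9. C7-O8 forms and Cl6-C7 breaks.

The forecaster argued that negative charge placed on the ring could reach the nitrogen. It thought the pyridyl alkynyl group would add further stabilisation. The activation was expected to be real, though much weaker than with nitro groups. The forecaster judged phenoxide a stabilised, rather soft nucleophile that would part with its charge reluctantly. It reasoned that the transition state should therefore be fairly late in C7-O8 formation. It expected C7-O8 there to be clearly longer than a finished aryl ether bond. It expected Cl6-C7 to be stretched moderately beyond its normal length, and the loss of chloride should come after the peak. The forecaster assumed that contacts between the phenoxide oxygen and the ring hydrogens would have to be paid back in the climb. It reasoned that the nitrogen and the alkynyl group should take a fair amount off the barrier of a plain chloroarene.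

The origin of both energies and geometries is a neural network potential, OrbMol v2. Gas-phase electronic energy is meant, counted from the complex of both partners.

First comes the height of the step. This step has a barrier of 15.7 kcal/mol, and the blind guess of 20.0 kcal/mol for the barrier ended up 4.3 kcal/mol too high. For the overall balance the computation finds a reaction energy that comes to -23.5 kcal/mol from one end of the path to the other, with the products still together as one complex. The barrier starts from one conformer and arrangement of the partners, and a lower one may exist.

Now the new bond to oxygen. The product has C7-O8 at 1.38 Å at the product end. The optimised saddle point shows a C7-O8 length of 1.78 Å in the transition state, and the forecast of 1.82 Å for C7-O8 turned out 0.04 Å too long.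

GFN2-xTB provided both the charges and the Wiberg bond orders. The same saddle point carries a bond order of 0.49 for C7-O8 at the transition state and a bond order of 0.89 for Cl6-C7. The link from the oxygen to its phenyl ring shows a bond order of 1.18 for C9-O8.

That leaves the length of the bond to chlorine. The reactant has Cl6-C7 of length 1.74 Å at the reactant end of the path. The saddle point shows Cl6-C7 measuring 1.80 Å at the saddle, and the guess of 2.12 Å for Cl6-C7 ended up 0.32 Å too long. The potential stands in for ωB97M-V in def2-TZVPD. A fit to DFT on related steps lowered the energy of the saddle point by three tenths of a kcal/mol.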